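`Cl[C:7]#[N+:1][O-:5].O=C1CCC[CH:8]=[C:2]1Cl`

Five atoms make up the ring in which everything happens: C7, N1 and O5 from one molecule, C2 and C8 from the other. Before any number is worth having, it has to be clear what these atoms are and what they must do.

The three-atom partner is `Cl[C:7]#[N+:1][O-:5]`. Its carbon C7 carries a chlorine and is drawn with a triple bond to N1; N1 bears a formal positive charge, and O5, bonded to N1, a formal negative one. The other partner is `O=C1CCC[CH:8]=[C:2]1Cl`, a six-membered ring with a carbonyl group. C2 stands next to that carbonyl carbon and carries a chlorine; C8 carries a hydrogen, and a double bond joins the two. The product is `O=C1CCC[C@H:8]2[C:7](Cl)=[N:1][O:5][C@@:2]12Cl`. Reading it against the reactants, two bonds form: C7-C8 is a new bond, and O5-C2 is a new bond. C7-N1 drops to a double bond, and C8-C2 drops to a single bond. A five-membered ring now shares the C8-C2 edge with the six-membered one.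

That much the drawings settle. What they leave open is the following. Do the two new bonds change together or one after the other? Where on the path does the transition state lie? How high is the barrier?

None of these can be answered until the terms are fixed. For every word on how far a bond has come, bond orders are Wiberg bond orders in the IAO basis and charges are IAO charges. For the energies, what follows is electronic energy at B3LYP-D3(BJ)/def2-SVP in the gas phase wherever nothing else is named, with each barrier counted from the complex of the two partners.

What has to be known at the reactant end of the path is how the two pairs of atoms stand to each other, C7 to C8 and O5 to C2, and what the energy is there. In the calculation, 2% into the stretch of the path in which the bonds change, the electronic energy at B3LYP-D3(BJ)/def2-SVP in the gas phase stands at 8.5 kcal/mol above the complex of the two partners; C7-C8 is 2.50 Å long (bond order 0.07), O5-C2 is 2.73 Å long (0.04).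

The next thing to locate is the top of the profile. On this path, the transition state comes at 23% of the stretch of the path in which the bonds change. How high is it? The computed profile has a barrier in electronic energy above the complex of the two partners at B3LYP-D3(BJ)/def2-SVP in the gas phase that comes to 11.8 kcal/mol. A sceptic asks at once what a second functional makes of the same geometries, and the single-point energies yield a barrier in electronic energy above the complex of the two partners at ωB97M-V/def2-TZVP//B3LYP-D3(BJ)/def2-SVP in the gas phase that comes to 15.9 kcal/mol.

Now the question of sequence. A fair way to put it is to ask where on the path each new bond reaches the midpoint of its change. For the carbon-carbon bond, C7-C8 is half changed at 34% of the stretch of the path in which the bonds change. For the carbon-oxygen bond, O5-C2 is half changed at 65% of that stretch. As for the sequence itself, along the path C7-C8 changes before O5-C2.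

Is there a pause between the two events, or do they belong to a single sweep? On that point, along the path the bonds change in one stage.

What remains to look at is the product end: the same two distances, their bond orders, and the energy of the closed bicycle relative to the starting complex. There, 98% into the stretch of the path in which the bonds change, the electronic energy at B3LYP-D3(BJ)/def2-SVP in the gas phase stands at 33.2 kcal/mol below the complex of the two partners; C7-C8 is 1.52 Å long (bond order 0.97), O5-C2 is 1.57 Å long (0.85).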